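`OC[C:3](/[CH:6]=[CH:2]\[CH:7]=[CH2:8])=[CH2:1]>>OC[C:3]1=[CH:6][CH:2]=[CH:7][CH2:8][CH2:1]1`

`c1cncc([C:3](/[CH:6]=[CH:2]\[CH:7]=[CH2:8])=[CH2:1])c1>>c1cncc([C:3]2=[CH:6][CH:2]=[CH:7][CH2:8][CH2:1]2)c1`

The two reactions drawn here belong to one class: read from left to right, each is a 6 pi electrocyclic ring closure.

Both the hydroxymethyl member and the 3-pyridyl member share one reacting skeleton, an open carbon chain with three conjugated double bonds. C1 is joined by a double bond to C3, C3 by a single bond to C6, C6 by a double bond to C2, C2 by a single bond to C7, and C7 by a double bond to C8. The central double bond, between C6 and C2, is drawn cis. C1 and C8 are the two methylene ends of the chain, and C8-C1 forms as the new bond. No bond breaks. C3-C1, C2-C6 and C8-C7 each drop to a single bond. C6-C3 and C7-C2 each rise to a double bond. The one group that differs stands on C3: in the hydroxymethyl member it is a methylene carbon bearing a hydroxyl group, and in the 3-pyridyl member it is a pyridine ring joined through the carbon meta to its nitrogen. C3 is not an end of C8-C1, but it is bonded directly to C1. Each product is a six-membered carbocycle with two conjugated double bonds, a cyclohexadiene that carries the changed group on one of its alkene carbons.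

The geometries come from the gas phase for both media; two barriers that lie 1.0 kcal/mol or less apart count as too close to call; a barrier means, for both members, the height above the reactant at its lowest located minimum; all barriers here are electronic energies from one level, B3LYP-D3(BJ)/def2-SVP. In the gas phase one finds a barrier of 26.0 kcal/mol for the hydroxymethyl member and of 23.9 kcal/mol for the 3-pyridyl member; the gap is 2.1 kcal/mol, and the lower barrier is the 3-pyridyl member's. The hydroxymethyl member comes to a barrier of 25.9 kcal/mol in a conductor-like polarizable continuum model of toluene, the 3-pyridyl member to one of 23.8 kcal/mol, a gap of 2.1 kcal/mol with the 3-pyridyl member as the lower. Between the gas phase and the conductor-like model of toluene the two barriers move by -0.1 kcal/mol (the hydroxymethyl member) and -0.1 kcal/mol (the 3-pyridyl member): taken as the 3-pyridyl member's barrier less the hydroxymethyl member's, the gap is -2.1 kcal/mol before the change and after, the same to the tenth. Across 108 counted pairs of 88 reactions in this class, by size, the median move is 0.1 kcal/mol for a barrier and 0.1 kcal/mol for a gap, and eight gaps of ten move by 0.3 kcal/mol or less; among the 74 pairs with a called gap in the gas phase the order is the same in the conductor-like model of toluene for 70, the other way round for none and too close to call for 4; this pair is among those counted. With a further pair of the class in view, the gap in the gas phase carries over to the conductor-like model of toluene as it is, within 0.3 kcal/mol in eight cases of ten; the barriers themselves move no further in this class: 0.1 kcal/mol in the median against 0.1 kcal/mol; these numbers leave aside how near the continuum model comes to the truth. With 0.0 kcal/mol, the move of this pair's gap lies within the allowance of 0.3 kcal/mol; the 3-pyridyl member has the lower barrier in the gas phase and in the conductor-like model of toluene alike: the order holds.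

How often such an estimate holds was counted on some computed cases of the class; for further cases it may hold less often.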